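Before any energy is quoted, what do the structures themselves say? The reactant `[H]/N=[CH:5]\[C:8](C[CH:4]=[C:9](O)[OH:6])=N/[H]` carries two imine groups side by side: C5 is the carbon of an aldimine, and its neighbour C8 is the carbon of a ketimine. From C8 a methylene group leads on to C4, which is drawn with a double bond to C9, and C9 bears two hydroxyl groups, one of them O6 with its hydrogen H6. The products are `[H]/N=[C:8]1/C[CH:4]1[C:9](O)=[O:6]`, a three-membered carbon ring with an imine group and a carboxylic acid group on it, and the small imine `N=[CH2:5]`.

Which bonds have to change for that? C8-C4 forms and closes the small ring, while C8-C5 breaks and sets the aldimine carbon free. O6-H6 breaks and C5-H6 forms, so the hydrogen passes from oxygen to the departing carbon. C9-C4 drops to a single bond and C9-O6 rises to a double bond, which leaves the acid group. At the saddle point the reacting atoms form a ring of six atoms.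

What has to be fixed before a barrier means anything? The convention: barriers are counted from the minimum at the reactant end of the path; unless something else is named they are given in electronic energy, in the gas phase, at B3LYP-D3(BJ)/def2-SVP. The saddle point and the minima on both sides of it were optimised there, and every other level named below is a single point on those structures.

How high is the climb at the geometry's own level? The calculation finds a 67.0 kcal/mol barrier in electronic energy above the minimum at the reactant end of the path at B3LYP-D3(BJ)/def2-SVP in the gas phase. And where does the path end? The same calculation yields a reaction energy of 12.7 kcal/mol in electronic energy between the minima at the two ends of the path at B3LYP-D3(BJ)/def2-SVP in the gas phase.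

What does the number become once the dispersion term is left off? Then the result is a 67.2 kcal/mol barrier in electronic energy above the minimum at the reactant end of the path at B3LYP/def2-SVP//B3LYP-D3(BJ)/def2-SVP in the gas phase. Set against the starting level, in electronic energy in the gas phase, the change from B3LYP-D3(BJ)/def2-SVP to B3LYP/def2-SVP//B3LYP-D3(BJ)/def2-SVP moves the barrier, counted from the minimum at the reactant end of the path, by 0.2 kcal/mol, which counts as about the same. The two ends of the path are then separated by a reaction energy of 10.2 kcal/mol in electronic energy between the minima at the two ends of the path at B3LYP/def2-SVP//B3LYP-D3(BJ)/def2-SVP in the gas phase.

What about the remaining level, with its other name and other basis set? For the step it returns a 74.8 kcal/mol barrier in electronic energy above the minimum at the reactant end of the path at M06-2X/def2-TZVP//B3LYP-D3(BJ)/def2-SVP in the gas phase, and between the ends a reaction energy of 13.7 kcal/mol in electronic energy between the minima at the two ends of the path at M06-2X/def2-TZVP//B3LYP-D3(BJ)/def2-SVP in the gas phase. As for the shift, in electronic energy in the gas phase, the change from B3LYP-D3(BJ)/def2-SVP to M06-2X/def2-TZVP//B3LYP-D3(BJ)/def2-SVP raises the barrier, counted from the minimum at the reactant end of the path, by 7.8 kcal/mol.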